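`CCO/[C:3](=[CH:4]/[O:2][C:8](C)=O)[C:6](C)=[O:9]>>CCO/[C:3]([CH:4]=[O:2])=[C:6](\C)[O:9][C:8](C)=O`

`C[C:8](=O)[O:2]/[CH:4]=[C:3](/CC#N)[C:6](C)=[O:9]>>C[C:8](=O)[O:9]/[C:6](C)=[C:3](/CC#N)[CH:4]=[O:2]`

One class holds both reactions shown: taken from left to right as drawn, either one is a 1,5-shift of an acyl group between the two oxygens of an enol ester of a 1,3-dicarbonyl compound.

The ethoxy member carries an ethoxy group where the cyanomethyl member carries a cyanomethyl group, and that is the one change between the two reactions. On the left-hand side of each stands an enol ester: the acetyl carbon C8 is bonded to O2, O2 to C4, and C4 is double-bonded to C3. C3 is also joined to the ketone carbon C6, whose oxygen is O9. On the right-hand side stands an isomeric enol ester with the acetyl group at the other end: C8 is bonded to O9, O9 to C6, and C6 is double-bonded to C3. C3 now carries an aldehyde group, made up of C4 and O2. For both members the right-hand side has the new bond O9-C8, and O2-C8 is lost. C3-C6 rises to a double bond and C4-O2 rises to a double bond, while O9-C6 drops to a single bond and C3-C4 drops to a single bond. The changed group sits on C3 on both sides, attached through its oxygen in the ethoxy member and through its methylene carbon in the cyanomethyl member. That places it directly on an atom whose bonds change, next to C4 and C6.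

The reaction energies compared are electronic ones, from the single level B3LYP-D3(BJ)/def2-SVP; two reaction energies within 1.0 kcal/mol of each other are too close to call; otherwise the more negative one is named as the lower; reactants and products keep their gas-phase structures, and the solvent model is applied to these in a single-point calculation; either member's reaction energy is a difference between the reactant and the product, each at its lowest located minimum: right-hand side less left-hand side.

The ethoxy member has a reaction energy of 1.8 kcal/mol in the gas phase, the cyanomethyl member one of 3.8 kcal/mol; the ethoxy member's reaction energy is the lower of the two, by 2.0 kcal/mol.

In a conductor-like polarizable continuum model of acetonitrile the ethoxy member shows a reaction energy of 3.2 kcal/mol, the cyanomethyl member one of 3.6 kcal/mol; neither is named as the lower, since 0.4 kcal/mol is too close to call.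

The difference, the cyanomethyl member's reaction energy less the ethoxy member's, is itself a reaction energy: that of a formal exchange, the cyanomethyl member's reaction run forwards and the ethoxy member's run backwards.

Between the gas phase and the conductor-like model of acetonitrile the shifts in reaction energy are +1.4 kcal/mol for the ethoxy member, -0.2 kcal/mol for the cyanomethyl member; the difference between the two changes by 1.6 kcal/mol, from +2.0 kcal/mol to +0.4 kcal/mol.

The count for this class covers 292 pairs built from 222 reactions: by size, reaction energies shift by 0.2 kcal/mol in the median and differences change by 0.3 kcal/mol; eight in ten differences change by no more than 0.9 kcal/mol; a lower member can be named in the gas phase in 76 pairs: in the conductor-like model of acetonitrile the same member is lower in 55, the other in none, and the call is too close in 21; this pair is part of that count.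

For one more pair from the class, the difference in the gas phase is kept as the estimate in the conductor-like model of acetonitrile, with 0.9 kcal/mol either way covering eight cases out of ten; of the 76 ranked pairs the ranking survives in 55; single reaction energies are shifted no more than differences in this class: 0.2 kcal/mol against 0.3 kcal/mol in the median; the counts compare one setting with the other and give no verdict on the continuum model.

For this pair the rule is off by 1.6 kcal/mol, a miss outside the 0.9 kcal/mol that covers eight pairs in ten; the ethoxy member lies lower in the gas phase, while in the conductor-like model of acetonitrile no lower member can be named.

How often such an estimate holds was counted on some computed cases of the class; for further cases it may hold less often.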